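Start with the groups around the reacting atoms in `[BH3-:1][NH3+:6].CC(C)(C)[C:5](c1ncco1)=[O:9]>>[BH2:1][NH2:6].CC(C)(C)[C@H:5](c1ncco1)[OH:9]`. The ketone carbon C5 carries a tert-butyl group on one side and an oxazole ring on the other, joined through the ring carbon that stands between the ring's nitrogen and oxygen. As drawn, from left to right, this step is a transfer of two hydrogens from an amine borane to a carbonyl group.

The amine borane `[BH3-:1][NH3+:6]` has one boron atom, B1, and one nitrogen atom, N6, bonded to each other. Each of them carries three hydrogens and nothing else. As drawn, B1 bears a formal negative charge and N6 a formal positive one. Of those six hydrogens, two take part: H1 on B1 and H6 on N6.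

The ketone `CC(C)(C)[C:5](=[O:9])c1ncco1` is drawn with no formal charges. C5 has no hydrogen on it, and O9 is bonded to C5 alone. The oxazole is a five-membered ring with one nitrogen and one oxygen, and its two remaining ring carbons bear one hydrogen each. None of its atoms is among the reacting atoms, and neither are those of the tert-butyl group, whose central carbon bears three methyl groups.

On the borane side, B1-H1 breaks and H6-N6 breaks. On the ketone side, H1-C5 forms and H6-O9 forms, and C5-O9 drops to a single bond. The hydrogen from boron thus ends on carbon, and the hydrogen from nitrogen ends on oxygen.

New in the alcohol `CC(C)(C)[C@@H:5]([OH:9])c1ncco1` are the hydrogen on C5 and the hydroxyl group at O9; C5 now bears four different groups and is drawn as one mirror form. In `[BH2:1][NH2:6]`, B1 and N6 bear two hydrogens each, with no formal charges.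

Counted from the complex of the two partners: electronic energies, gas phase, geometries from B3LYP-D3(BJ)/def2-SVP throughout. From the separated molecules this step's barrier at B3LYP-D3(BJ)/def2-SVP reads -0.3 kcal/mol: the minus sign means that the saddle point lies below them; they first bind to a complex 13.8 kcal/mol below them, and from that complex the barriers here are counted. Keep basis-set superposition in mind: with a double-zeta basis, partners that sit close use each other's basis functions, so the complex and the saddle point both come out a few kcal/mol too low relative to the separated molecules. From B3LYP-D3(BJ)/def2-SVP to ωB97M-V/def2-TZVP this step's barrier goes from 13.5 kcal/mol to 15.5 kcal/mol: by +2.0 kcal/mol. For that change the class's median is +3.4 kcal/mol over 155 steps computed alike; eight of ten lie between +2.4 kcal/mol and +4.3 kcal/mol; this step lies under the lower end of that span. For a next step of this class computed alike: add the class's median to the barrier at B3LYP-D3(BJ)/def2-SVP and allow for 1.0 kcal/mol: in eight of ten or more of these steps the sum lay that near the barrier at ωB97M-V/def2-TZVP. For this step the sum is 16.9 kcal/mol and the barrier at ωB97M-V/def2-TZVP 15.5 kcal/mol: 1.4 kcal/mol apart, outside the allowance; without the median added the miss is 2.0 kcal/mol; this step is itself among the 155 steps counted.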